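Which groups sit on or next to the reacting atoms in `O=[S:1]1(=O)[CH2:6][CH:7]=[CH:4][C@@H:5]1c1ccco1>>O=[S:1]=O.c1coc(/[CH:5]=[CH:4]\[CH:7]=[CH2:6])c1`?

As drawn, from left to right, this step is a cheletropic loss of sulfur dioxide from a 3-sulfolene to a diene.

The reactant is a ring of five atoms, with S1 joined to both C6 and C5. S1 carries two doubly bonded oxygens. C6 is a methylene group. C5 is the reactant's one stereocentre, and it bears a hydrogen and a furan ring, attached through the furan carbon next to the ring oxygen. C7-C4 is the double bond of the ring, with C4 next to C5 and C7 next to C6.

What stands on the product side? There are two molecules. One is sulfur dioxide, made up of S1 and its two oxygens. The other is an open-chain diene with the carbons in the order C6, C7, C4, C5. C6 is now its terminal methylene, and the furan ring stands at the far end on C5, which is a stereocentre no longer. As drawn, the furan ring and C7 lie on the same side of C4-C5.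

Which bonds are gone, and which are new? C6-S1 breaks and C5-S1 breaks. C6-C7 rises to a double bond, and C4-C5 rises to a double bond, while C7-C4 drops to a single bond. No pair of atoms that was unbonded in the reactant is bonded in the products.

The class is one in which one molecule becomes two; for both reaction energies the reactant side's energy is taken off the product side's: a difference between the separate, relaxed molecules of the two sides; everything here is at B3LYP-D3(BJ)/def2-SVP in the gas phase, the geometries and harmonic frequencies too; each species counts as an ideal gas at 1 atm, 298.15 K.

This step's reaction energy: 1.3 kcal/mol in electronic energy, -14.6 kcal/mol in free energy; the correction is -15.9 kcal/mol.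

The entropy term alone comes to -13.8 kcal/mol: two molecules move and turn freely where one did, and what was vibration is now free motion; the rest of the correction, -2.1 kcal/mol, is zero-point energy and thermal enthalpy.

Over all 8,144 computed steps in which one molecule becomes two, whatever their class, none larger than 24 non-hydrogen atoms, the corrections centre on a median of -15.1 kcal/mol, with four in five between -17.1 kcal/mol and -13.3 kcal/mol; where no class is known, take 15.1 kcal/mol off the electronic reaction energy and keep a margin of 2.0 kcal/mol. The margin is too narrow for some kinds of splitting, though, which take off about 18 kcal/mol.

For the 493 steps counted in this class alone the correction has a median of -16.5 kcal/mol and spans -17.4 kcal/mol to -15.9 kcal/mol in four cases of five; this step lies at the upper end of that range.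

The finer rule puts the reaction energy in free energy of a further step of the class at its electronic reaction energy less 16.5 kcal/mol, margin 0.9 kcal/mol, as far as that range reaches from the median; the two margins come from how far the corrections scatter; the error of the level itself is in neither.

For this step the coarser estimate is -13.8 kcal/mol, the computed value -14.6 kcal/mol: 0.8 kcal/mol away, inside the coarser rule's margin of 2.0 kcal/mol.

The class's rule yields 1.3 kcal/mol less 16.5 kcal/mol, that is -15.2 kcal/mol, and leaves 0.6 kcal/mol to the computed -14.6 kcal/mol: inside the class's margin of 0.9 kcal/mol; of the two the class's rule lands nearer. This step's electronic reaction energy is better taken from ωB97M-V/def2-TZVP, which on the same geometries gives +12.8 kcal/mol.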